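The bonds to be made and broken stand in the labelled reaction `C[C:6]#[N+:4][N-:3][C:2](CC#N)=[CH2:7]>>C[C:6]1=[N:4][N:3]=[C:2](CC#N)[CH2:7]1`. As drawn, from left to right, this step is a 1,5-electrocyclisation of an N-vinyl nitrile imine.

What is the reactant? Its reacting part is an open chain of five atoms in a row: C6, N4, N3, C2 and C7. N4 bears a formal positive charge and N3 a formal negative charge. C6 is triply bonded to N4, and C2 is doubly bonded to C7. The chain has two ends: C6, which carries a methyl group, and C7, a methylene end with two hydrogens.

Which bond is made? C6-C7 forms and joins the two ends of the chain. It is the one new link between atoms that stand apart in the reactant.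

Which bonds change their drawn order? N3-C2 rises to a double bond. C2-C7 drops to a single bond. C6-N4 goes from a triple bond in the reactant to a double bond.

Does any bond break outright? As drawn, none does: every atom linked to another in the reactant remains linked to it.

What stands on the reacting atoms beyond the chain? C2 carries the cyanomethyl group, and its cyano group is unchanged by the step. The methyl group remains on C6. N3 and N4 carry no substituent on either side, and no hydrogen changes its place.

What is new in the product? It is a five-membered ring, `C[C:6]1=[N:4][N:3]=[C:2](CC#N)[CH2:7]1`, with C7 as a methylene between C2 and C6, and with every atom formally neutral.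

The geometries come from B3LYP-D3(BJ)/def2-SVP; the barriers, electronic energies in the gas phase, count from the reactant at its lowest located minimum. This step's barrier reads 20.1 kcal/mol at M06-2X/def2-TZVP and 16.1 kcal/mol at ωB97M-V/def2-TZVP, a move by -4.0 kcal/mol. Eight of ten of the 99 steps of its class computed alike show a move between -5.1 kcal/mol and -3.7 kcal/mol, with a median of -4.1 kcal/mol: this step lies inside that span. In eight of ten or more of these steps the class's median, added to the barrier at M06-2X/def2-TZVP, gave the barrier at ωB97M-V/def2-TZVP to within 1.0 kcal/mol: on a next step of the class computed alike allow for that much. For this step the sum is 16.0 kcal/mol and the barrier at ωB97M-V/def2-TZVP 16.1 kcal/mol: 0.1 kcal/mol apart, within the allowance; with nothing added the two barriers lie 4.0 kcal/mol apart; this step is one of the 99 steps counted.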